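`FC(F)[C:2]1=[CH:5][C:3](=[O:10])[C:8](=[O:1])[O:9]1>>FC(F)[C:2]([CH:5]=[C:3]=[O:10])=[O:9].[C-:8]#[O+:1]`

`COc1ccc([C:2]2=[CH:5][C:3](=[O:10])[C:8](=[O:1])[O:9]2)cc1>>COc1ccc([C:2]([CH:5]=[C:3]=[O:10])=[O:9])cc1.[C-:8]#[O+:1]`

One class holds both reactions shown: taken from left to right as drawn, either one is a loss of carbon monoxide from a furan-2,3-dione to an alpha-oxoketene.

Common to the difluoromethyl member and the 4-methoxyphenyl member is the form of the left-hand side: one molecule built on a five-membered ring with a single ring oxygen. The right-hand side of each holds two molecules, an open chain and carbon monoxide. The bond changes are the same in both members. Two ring bonds are gone, O9-C8 and C8-C3, and with them the ring. No pair of atoms is bonded on the right-hand side that is unbonded on the left-hand side. C8 keeps O1 alone as its partner, and C8-O1, a double bond on the left-hand side, is drawn as a triple bond in carbon monoxide. In the open chain, O9-C2 rises to a double bond, which makes O9 a carbonyl oxygen on C2. C5-C2 drops to a single bond. C3-C5 rises to a double bond, and C3 then stands between two double bonds, to C5 and to O10.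

The one group that differs stands on C2 on both sides. In the difluoromethyl member it is a carbon bearing two fluorines and a hydrogen; in the 4-methoxyphenyl member it is a benzene ring with a methoxy group opposite its point of attachment. C2 is itself an atom whose bonds change, through O9-C2 and C5-C2. Neither broken bond touches C2: its neighbour O9 bears O9-C8, and its neighbour C5 is joined to C3, which bears C8-C3.

The four reaction energies are electronic energies, computed for the gas phase; at neither level is a structure relaxed again: reactants and products stand as optimised at B3LYP-D3(BJ)/def2-SVP; right-hand side less left-hand side, taken between the separate, relaxed molecules of the two sides: that is either member's reaction energy; lower means further towards the negative; at 1.0 kcal/mol or less apart, two reaction energies are too close to call.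

At M06-2X/def2-TZVP, 10.0 kcal/mol is computed as the reaction energy of the difluoromethyl member, 16.0 kcal/mol as that of the 4-methoxyphenyl member; the two differ by 6.0 kcal/mol, with the difluoromethyl member the lower.

Taken at ωB97M-V/def2-TZVP, the reaction energy is 9.9 kcal/mol in the difluoromethyl member's case and 15.1 kcal/mol in the 4-methoxyphenyl member's, so that the difluoromethyl member lies 5.2 kcal/mol lower.

Run the 4-methoxyphenyl member's reaction forwards and the difluoromethyl member's backwards, on paper: the energy of that exchange is the 4-methoxyphenyl member's reaction energy less the difluoromethyl member's.

On going from M06-2X/def2-TZVP to ωB97M-V/def2-TZVP the reaction energy of the difluoromethyl member shifts by -0.1 kcal/mol, the one of the 4-methoxyphenyl member by -0.9 kcal/mol: the difference goes from +6.0 kcal/mol to +5.2 kcal/mol, a change of 0.8 kcal/mol.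

In this class, where 391 pairs of 284 reactions are counted, the median shift of a reaction energy is 0.7 kcal/mol in size, the median change of a difference 0.2 kcal/mol; eight in ten differences change by 0.8 kcal/mol or less; a lower member is named at M06-2X/def2-TZVP in 229 pairs; at ωB97M-V/def2-TZVP that member stays lower in 212, gives way in none, and the call is too close in 17; this pair was itself counted for the class.

For a pair of the class that was not counted, take the difference as it stands at M06-2X/def2-TZVP and use that value at ωB97M-V/def2-TZVP: eight pairs out of ten stay within 0.8 kcal/mol; the lower member stays the lower in 212 of 229 pairs that can be ranked; a difference changes by 0.2 kcal/mol in the median, a reaction energy on its own shifts by 0.7 kcal/mol: at least twice as much; the counts compare one setting with the other and give no verdict on either level.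

For this pair the rule is off by 0.8 kcal/mol, a miss within the 0.8 kcal/mol that covers eight pairs in ten; the ranking is the same both times: the difluoromethyl member lies lower at M06-2X/def2-TZVP and at ωB97M-V/def2-TZVP.

How often such an estimate holds was counted on some computed cases of the class; for further cases it may hold less often.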